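How far apart do the reaction energies of `c1ccc(-[c:1]2nc[cH:8][n:2][n:5]2)cc1.C[C:4]#[CH:7]>>C[c:4]1[cH:8]cn[c:1](-c2ccccc2)[cH:7]1.[N:2]#[N:5]` lie in two kinds of energy, and what margin goes with a further step?

Start with the bonds: C1-C7 and C8-C4 are new on the product side, and C1-N5 and N2-C8 are gone. As drawn, from left to right, this step is a Diels-Alder reaction of a triazine or pyridazine with an alkyne in which dinitrogen leaves in the same kinetic step. From the saddle point the path followed at this level leads down to the aromatic ring and dinitrogen and passes the bicyclic adduct's geometry without stopping at a minimum.

On the left stands `c1ccc(-c2nccnn2)cc1`, a triazine: a six-membered ring of three carbons and three nitrogens, with a phenyl group as its one substituent. Its partner `C#CC` is propyne, an alkyne of three carbons with a methyl group at one end of the triple bond and a hydrogen at the other. On the right stand `Cc1ccnc(-c2ccccc2)c1`, a pyridine, and `N#N`, dinitrogen. Of the six ring atoms of the pyridine, four are triazine atoms and two are alkyne atoms.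

C1 carries the phenyl group and C8 a hydrogen, while C4 carries the methyl group and C7 a hydrogen. C1-C7 joins the phenyl-bearing ring carbon to the hydrogen-bearing end of the alkyne, and C8-C4 joins the hydrogen-bearing ring carbon to the methyl-bearing end. C1 and C4 are both bonded to C7 in the pyridine, so the phenyl and methyl groups stand meta to each other. C1-N5 and N2-C8 are the two bonds that hold N5 and N2 in the triazine ring. These two atoms carry no substituent, and N5-N2 is drawn as the triple bond of dinitrogen. C7-C4, the triple bond of the alkyne, is drawn as a ring bond of the pyridine.

Both reaction energies are differences between the separate, relaxed molecules of the two sides, product side less reactant side; throughout this class two molecules become two others; everything here is at B3LYP-D3(BJ)/def2-SVP in the gas phase, the geometries and harmonic frequencies too. In electronic energy the reaction energy is -95.2 kcal/mol, with zero-point energy -94.2 kcal/mol: this step's correction comes to +1.0 kcal/mol. Zero-point energy is what vibrations hold even at absolute zero: the correction is the product side's zero-point energy less the reactant side's. Taking every class together, over 2,071 computed steps in which two molecules become two others, none larger than 23 non-hydrogen atoms, +1.2 kcal/mol is the median correction, and from -0.2 kcal/mol to +1.8 kcal/mol lie four in five; where no class is known, add 1.2 kcal/mol to the electronic reaction energy and keep a margin of 1.4 kcal/mol. A step run backwards has the opposite correction, though, so that estimate holds only for steps like those counted. In this class by itself 156 steps are counted: a median correction of +1.0 kcal/mol, with four in five from +0.6 kcal/mol to +1.4 kcal/mol; this step's own correction lies inside that range. The finer rule puts the reaction energy with zero-point energy of a further step of the class at its electronic reaction energy plus 1.0 kcal/mol, margin 0.4 kcal/mol (how far that range reaches from its median); the two margins come from how far the corrections scatter; the error of the level itself is in neither. This step by the coarser rule: -94.0 kcal/mol, against -94.2 kcal/mol from the calculation, a gap of 0.2 kcal/mol, inside that rule's margin of 1.4 kcal/mol. With the class's median, -95.2 kcal/mol plus 1.0 kcal/mol, the estimate for this step, -94.2 kcal/mol, meets the computed value to the tenth; on this step the class's rule is the closer of the two.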